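`CC(=O)/[CH:9]=[N+:1](/C)[O-:3].CS[C:8]#[CH:5]`

An acetyl group sits on C9 and a methyl group on N1, which bears the positive formal charge beside the negatively charged O3, and a methylthio group sits on C8 beside the terminal carbon C5, in `CC(=O)/[CH:9]=[N+:1](/C)[O-:3].CS[C:8]#[CH:5]>>CS[C:8]1=[CH:5][O:3][N:1](C)[C@@H:9]1C(C)=O`. Two bonds form, C9-C8 and O3-C5, C9-N1 drops to a single bond, and C5-C8 drops from a triple to a double bond. The drawn product holds a ring of five atoms. As drawn, from left to right, this step is a 1,3-dipolar cycloaddition of a nitrone to an alkyne.

The forecaster reasoned that the acetyl group would withdraw electron density from the dipole and that the sulfur lone pair would raise the filled orbital of the alkyne. It reasoned that this pairing should narrow the frontier orbital gap. The forecaster argued that the bending of the linear triple bond would add to the barrier. The forecaster reasoned that trading two pi bonds for two new single bonds would release a great deal of energy. It thought that the lost conjugation between nitrone and acetyl group would offset part of that gain.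

A convention comes before any energy: unless the sentence names something else, read every energy as electronic energy at ωB97M-V/def2-TZVP on geometries from B3LYP-D3(BJ)/def2-SVP in the gas phase and every barrier as measured from the separated molecules. The calculation gives a 10.8 kcal/mol barrier at ωB97M-V/def2-TZVP//B3LYP-D3(BJ)/def2-SVP in the gas phase, in electronic energy, above the separated molecules. The blind forecast of 17.0 kcal/mol for the barrier in electronic energy above the separated molecules at ωB97M-V/def2-TZVP//B3LYP-D3(BJ)/def2-SVP in the gas phase was 6.2 kcal/mol too high.

A second starting point is the complex that the two partners form at the reactant end of the path, and there the saddle point stands at a 16.3 kcal/mol barrier at ωB97M-V/def2-TZVP//B3LYP-D3(BJ)/def2-SVP in the gas phase, in electronic energy, above the complex of the two partners. On the distance between the two zeros, counted from the complex of the two partners the barrier in electronic energy at B3LYP-D3(BJ)/def2-SVP in the gas phase is 7.2 kcal/mol higher than counted from the separated molecules. Keep basis-set superposition in mind: with a double-zeta basis, partners that sit close use each other's basis functions, so the complex and the saddle point both come out a few kcal/mol too low relative to the separated molecules.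

The level of theory is the next thing to vary. Across the levels, one set of structures, the saddle point and the minima on both sides as optimised at B3LYP-D3(BJ)/def2-SVP, gives a barrier in electronic energy above the separated molecules in the gas phase of 6.9 kcal/mol at B3LYP-D3(BJ)/def2-SVP, 11.1 kcal/mol at B3LYP-D3(BJ)/def2-TZVP, 7.9 kcal/mol at M06-2X/6-31G(d) and 10.8 kcal/mol at ωB97M-V/def2-TZVP. In the first comparison, from B3LYP-D3(BJ)/def2-SVP to B3LYP-D3(BJ)/def2-TZVP//B3LYP-D3(BJ)/def2-SVP the barrier, counted from the separated molecules, rises by 4.2 kcal/mol; both barriers are in electronic energy in the gas phase. In the second, from B3LYP-D3(BJ)/def2-SVP to M06-2X/6-31G(d)//B3LYP-D3(BJ)/def2-SVP the barrier, counted from the separated molecules, moves by 1.0 kcal/mol: the two values count as about the same; both barriers are in electronic energy in the gas phase.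

The medium comes last. Here at B3LYP-D3(BJ)/def2-SVP, in electronic energy, a conductor-like polarizable continuum model of acetonitrile in place of the gas phase raises the barrier, counted from the separated molecules, by 3.3 kcal/mol, and at B3LYP-D3(BJ)/def2-SVP, in electronic energy, the SMD (solvation model based on density) continuum model of acetonitrile in place of the gas phase raises the barrier, counted from the separated molecules, by 2.7 kcal/mol. Beside these, at B3LYP-D3(BJ)/def2-SVP, in electronic energy, a conductor-like polarizable continuum model of toluene in place of the gas phase raises the barrier, counted from the separated molecules, by 1.9 kcal/mol, and at B3LYP-D3(BJ)/def2-SVP, in electronic energy, the SMD (solvation model based on density) continuum model of toluene in place of the gas phase raises the barrier, counted from the separated molecules, by 1.5 kcal/mol.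

The step ends in the product of the ring closure. The step has a reaction energy of -49.4 kcal/mol at ωB97M-V/def2-TZVP//B3LYP-D3(BJ)/def2-SVP in the gas phase, in electronic energy, between the separate, relaxed molecules of the two sides. The blind forecast of -40.0 kcal/mol for the reaction energy in electronic energy between the separate, relaxed molecules of the two sides at ωB97M-V/def2-TZVP//B3LYP-D3(BJ)/def2-SVP in the gas phase was 9.4 kcal/mol too high. The path has a reaction energy of -42.7 kcal/mol at ωB97M-V/def2-TZVP//B3LYP-D3(BJ)/def2-SVP in the gas phase, in electronic energy, between the minima at the two ends of the path. The path also has a reaction energy of -38.7 kcal/mol at B3LYP-D3(BJ)/def2-SVP in the gas phase, in electronic energy, between the minima at the two ends of the path.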